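`Fc1ccccc1[C:6]#[N+:3][CH-:8][C:4]1=[C:7]([CH3:9])CCC1`

Start from the drawing. C6 carries a fluorophenyl ring, with the fluorine ortho to C6, and is bound to N3. N3 has the positive formal charge; its other neighbour, C8, has the negative one and a single hydrogen. C8 is bonded to C4, and C4 is double-bonded to C7, which bears the methyl carbon C9, with H9 among its hydrogens. The carbocycle is a five-membered ring with one double bond. The whole change is `Fc1ccccc1[C:6]#[N+:3][CH-:8][C:4]1=[C:7]([CH3:9])CCC1>>Fc1ccccc1/[CH:6]=[N:3]/[CH:8]=[C:4]1/CCC[C:7]1=[CH2:9]`.

As drawn, from left to right, this step is a [1,6] shift of hydrogen from a methyl group, cis to the dipole on the far carbon of the vinyl group, to the nitrile carbon of a C-vinyl nitrile ylide, giving a 2-azatriene.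

Reading the two sides against each other: H9-C9 breaks and H9-C6 forms. C9-C7 rises to a double bond, C4-C8 rises to a double bond, C7-C4 drops to a single bond, and C6-N3 drops from a triple to a double bond. The formal charges on N3 and C8 are gone in the product. The saddle point and the minima on both sides were optimised at B3LYP-D3(BJ)/def2-SVP, in the gas phase. Every other level here is a single point on those geometries. Two things to pin down: how high is the barrier for carrying H9 from C9 to C6, and how far does that number differ from level to level?

Energies are given in electronic energy at B3LYP-D3(BJ)/def2-SVP in the gas phase and a barrier is counted from the reactant at its lowest located minimum, unless something else is named. The step has a barrier that comes to 14.9 kcal/mol in electronic energy above the reactant at its lowest located minimum at B3LYP-D3(BJ)/def2-SVP in the gas phase. Taking the dispersion term away on the same basis set, the step has a barrier that comes to 16.8 kcal/mol in electronic energy above the reactant at its lowest located minimum at B3LYP/def2-SVP//B3LYP-D3(BJ)/def2-SVP in the gas phase. Back with the dispersion term, a change of basis set gives a barrier that comes to 15.3 kcal/mol in electronic energy above the reactant at its lowest located minimum at B3LYP-D3(BJ)/6-31G(d)//B3LYP-D3(BJ)/def2-SVP in the gas phase. The next basis set gives a barrier that comes to 16.2 kcal/mol in electronic energy above the reactant at its lowest located minimum at B3LYP-D3(BJ)/def2-TZVP//B3LYP-D3(BJ)/def2-SVP in the gas phase. The remaining level gives a barrier that comes to 16.4 kcal/mol in electronic energy above the reactant at its lowest located minimum at ωB97X-D/6-311+G(d,p)//B3LYP-D3(BJ)/def2-SVP in the gas phase.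

Now the product side, in the same order of levels. The step has a reaction energy that comes to -21.9 kcal/mol in electronic energy between the reactant and the product, each at its lowest located minimum at B3LYP-D3(BJ)/def2-SVP in the gas phase. Next comes a reaction energy that comes to -21.7 kcal/mol in electronic energy between the reactant and the product, each at its lowest located minimum at B3LYP/def2-SVP//B3LYP-D3(BJ)/def2-SVP in the gas phase. After that stands a reaction energy that comes to -23.0 kcal/mol in electronic energy between the reactant and the product, each at its lowest located minimum at B3LYP-D3(BJ)/6-31G(d)//B3LYP-D3(BJ)/def2-SVP in the gas phase. The next basis set gives a reaction energy that comes to -22.6 kcal/mol in electronic energy between the reactant and the product, each at its lowest located minimum at B3LYP-D3(BJ)/def2-TZVP//B3LYP-D3(BJ)/def2-SVP in the gas phase. The remaining level gives a reaction energy that comes to -24.3 kcal/mol in electronic energy between the reactant and the product, each at its lowest located minimum at ωB97X-D/6-311+G(d,p)//B3LYP-D3(BJ)/def2-SVP in the gas phase.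

Now the shifts of the barrier against the geometry's own level, again in that order. For the dispersion term, at B3LYP-D3(BJ)/def2-SVP, in electronic energy, the D3(BJ) dispersion term lowers the barrier, counted from the reactant at its lowest located minimum, by 1.9 kcal/mol. On the first change of basis set, with B3LYP-D3(BJ)/def2-SVP as the reference, B3LYP-D3(BJ)/6-31G(d)//B3LYP-D3(BJ)/def2-SVP moves the barrier, counted from the reactant at its lowest located minimum, by no more than 0.4 kcal/mol, in electronic energy in the gas phase: the two values count as about the same. On the second, with B3LYP-D3(BJ)/def2-SVP as the reference, B3LYP-D3(BJ)/def2-TZVP//B3LYP-D3(BJ)/def2-SVP gives a barrier, counted from the reactant at its lowest located minimum, that is 1.3 kcal/mol higher, in electronic energy in the gas phase. For the remaining level, with B3LYP-D3(BJ)/def2-SVP as the reference, ωB97X-D/6-311+G(d,p)//B3LYP-D3(BJ)/def2-SVP gives a barrier, counted from the reactant at its lowest located minimum, that is 1.5 kcal/mol higher, in electronic energy in the gas phase.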